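In `C1CC1[N+:6](=[CH2:1])[O-:8].C/[CH:3]=[CH:9]/[N+](=O)[O-]>>C[C@@H:3]1[CH2:1][N:6](C2CC2)[O:8][C@H:9]1[N+](=O)[O-]`, a cyclopropyl ring sits on N6 of the left-hand molecule. N6 bears a positive formal charge and stands between two reacting atoms: the methylene carbon C1, joined to it by a double bond, and O8, joined to it by a single bond and bearing a negative formal charge. In the second molecule a double bond joins C3 and C9; C3 bears a methyl group and C9 bears a nitro group. As drawn, from left to right, this step is a 1,3-dipolar cycloaddition of a nitrone to an alkene.

Two bonds form, C1-C3 and O8-C9. They link the methylene carbon to the carbon with the methyl group, and the oxygen to the carbon with the nitro group. C1-N6 drops to a single bond, and C3-C9 drops to a single bond. The drawn product, `C[C@@H:3]1[CH2:1][N:6](C2CC2)[O:8][C@H:9]1[N+](=O)[O-]`, is a five-membered ring built from C1, N6, O8, C9 and C3, with the cyclopropyl ring on N6, the methyl group on C3 and the nitro group on C9. At the transition state the reacting atoms form a ring of five atoms, and this transition state is endo, with the nitro group as the reference group.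

The path is now followed from the reactant end. Here the level is B3LYP-D3(BJ)/def2-SVP in the gas phase, energies are told in electronic energy and a barrier is measured from the complex of the two partners, save where something else is named. The bond orders are of Wiberg's kind, in the IAO basis. The path has a single stage. The two distances to watch are C1-C3 and O8-C9. Once 2% of the stretch of the path in which the bonds change lies behind, the electronic energy at B3LYP-D3(BJ)/def2-SVP in the gas phase has come to 4.1 kcal/mol above the complex of the two partners; C1-C3 measures 2.62 Å (bond order 0.08), O8-C9 measures 2.57 Å (0.06).

Where does the transition state lie? The transition state lies at 41% of the stretch of the path in which the bonds change. How high is that point? The calculation gives a 13.3 kcal/mol barrier at B3LYP-D3(BJ)/def2-SVP in the gas phase, in electronic energy, above the complex of the two partners. Beside it stands a 17.5 kcal/mol barrier at ωB97M-V/def2-TZVP//B3LYP-D3(BJ)/def2-SVP in the gas phase, in electronic energy, above the complex of the two partners.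

How far have the two forming bonds come at that point? The two forming bonds have made 38% of their change in bond order at the transition state, on average: by that measure (under 40% early, over 60% late) it is early; where it lies on the way, in per cent of the stretch, is another measure. Which of the two has come further there? At the transition state, C1-C3 is further along than O8-C9. Do the bonds change together or one after the other? Along the path O8-C9 lags behind C1-C3. Where on the way does each bond reach the midpoint of its change? C1-C3 reaches half of its change at 40% of the stretch of the path in which the bonds change, and O8-C9 reaches half of its change at 70% of that stretch.

C1-C3 and O8-C9 are again the bonds to look at. Once 75% of the stretch of the path in which the bonds change lies behind, the electronic energy at B3LYP-D3(BJ)/def2-SVP in the gas phase has come to 4.4 kcal/mol above the complex of the two partners; C1-C3 measures 1.62 Å (bond order 0.88), O8-C9 measures 1.88 Å (0.59). From the point at 75% of that stretch the energy has 27.7 kcal/mol yet to fall to the minimum at the product end of the path. The path as a whole has a -23.3 kcal/mol reaction energy at B3LYP-D3(BJ)/def2-SVP in the gas phase, in electronic energy, between the minima at the two ends of the path.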